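A: Here is the step, with the metal at its centre: `[Pd+:2]<-1(<-[P:3](C(C)C)(C(C)C)CC[P:4]1(C(C)C)C(C)C)[CH2:1][CH2:6]c1ccccc1[C@H](n1cncc1)c1c(cccc1)Cl>>[PdH+:2]<-1<-2(<-[P:4](C(C)C)(C(C)C)CC[P:3]1(C(C)C)C(C)C)<-[CH:6](c1c(cccc1)[C@H](n1ccnc1)c1c(Cl)cccc1)=[CH2:1]2` By the drawing, Pd2-H6 forms, and C6-H6 breaks; C6 joins Pd2 as part of the bound alkene.

B: What happens here is the loss of a beta hydrogen from a cationic palladium alkyl to the metal.

A: Read the metal for me. What sits on it?

B: At the start Pd2 holds bis(diisopropylphosphino)ethane. P3 and P4 are joined by an ethane bridge, and that bridge closes a chelate ring with Pd2. Each phosphorus also bears a pair of isopropyl groups.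

A: Where do the numbers for this complex come from?

B: The source of both energies and geometries is a neural network potential named OrbMol v2.

A: And the organic chain?

B: C1 is a methylene carbon bonded to Pd2, and it is bonded in turn to C6. C6 bears a benzene ring. On the neighbouring ring position sits a carbon carrying an imidazole ring, joined through nitrogen, and a chlorophenyl ring.

A: What does the drawing leave open about H6?

B: At the start H6 and C6 are held by Pd2 in an agostic contact that is not drawn.

A: What total charge does the complex have?

B: The system holds one positive charge overall, and no counterion was included.

A: Which atoms face each other across the metal?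

B: On Pd2, C1 lies opposite P4 at the start and the former H6 opposite P3 at the end; forms with the ligands rearranged were not examined.

A: Follow the moving hydrogen, then.

B: C6-H6 runs from 1.21 Å at the outset to 1.68 Å at the top. Pd2-H6 runs from 1.59 Å at the top to 1.57 Å at the finish. The angle C6-H6-Pd2 goes from 88° at the top to 71° at the finish.

A: What do the carbons do on the metal?

B: Pd2-C6 is 2.31 Å at the outset and 2.28 Å at the top. At the outset Pd2-C1 is 2.04 Å, at the top 2.16 Å, at the finish 2.29 Å.

A: And the bond between them?

B: C1-C6 is 1.49 Å at the outset, 1.41 Å at the top and 1.37 Å at the finish.

A: How do the phosphorus atoms respond?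

B: Pd2-P3 passes from 2.27 Å at the outset to 2.34 Å at the top and to 2.38 Å at the finish, while Pd2-P4 is 2.35 Å at the outset, 2.30 Å at the top and 2.25 Å at the finish.

A: Now the energies. What level stands behind them?

B: OrbMol v2 imitates ωB97M-V/def2-TZVPD; a small network trained at that level on similar steps corrected its electronic energies.

A: Is any term missing from them?

B: Zero-point energy is not part of the electronic energies, while a hydrogen moves in this step.

A: Then walk me along the path.

B: Barriers start from the starting form, in gas-phase electronic energy. The path passes over a 4.0 kcal/mol barrier.

A: How many conformers were used for it?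

B: The barrier comes from a single initial conformer.

A: Where does the path finish?

B: The step ends 1.7 kcal/mol above its start.

A: How far can we trust the barrier?

B: In one direction, forward or back, the barrier lies near the method's error.

A: What about the rest of the cycle?

B: Only this one step of the cycle was calculated.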